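`COc1ccccc1[N:2]=[N+:4]=[N-:3].C[C:8]#[C:9]Br`

Two bonds form, N2-C8 and N3-C9, and none breaks as drawn. C8-C9 is the triple bond of the alkyne in the reactant and a ring bond in the product; N4-N3, the link between the central and the terminal nitrogen of the azide, also ends up inside the ring. The azide is `COc1ccccc1[N:2]=[N+:4]=[N-:3]`. Its chain of three nitrogen atoms runs from N2 through N4 to N3, with a formal positive charge on N4 and a formal negative charge on N3. N2 carries a benzene ring, and that ring bears a methoxy group on the carbon next to the one attached to N2. N3, at the far end of the chain, carries no substituent. The alkyne is `C[C:8]#[C:9]Br`. C8 carries a methyl group and C9 a bromine atom, so each alkyne carbon has one substituent and neither has a hydrogen. The two molecules combine with no atom lost. The product is `COc1ccccc1-[n:2]1[n:4][n:3][c:9](Br)[c:8]1C`, a triazole. It contains a five-membered ring of three nitrogen atoms and two carbon atoms. Going around this ring, the atoms are N2, N4, N3, C9 and C8, and C8 is bonded back to N2. Every group stays on the atom that carried it in the reactants. The methoxy-bearing benzene ring stands on N2, the methyl group on C8 and the bromine atom on C9. The aryl and methyl groups therefore occupy neighbouring ring atoms, as do the methyl group and the bromine atom. N4 and N3 are the two ring atoms with no substituent.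

A card of this reaction's class is counted over 56 reactions that we have computed ourselves, each with a path that joins its two ends; each is, as drawn, a 1,3-dipolar cycloaddition of an azide to an alkyne; all of them pair an azide with an internal alkyne or ethyne. Energies are electronic energies at ωB97M-V/def2-TZVP//B3LYP-D3(BJ)/def2-SVP in the gas phase; a barrier counts from the separated molecules. The card's barriers have a median of 20.0 kcal/mol; eight of ten lie between 15.1 kcal/mol and 21.6 kcal/mol. The card's test on itself: each member is left out in turn and given the median of the others; the mean absolute error is 2.0 kcal/mol, and 75% of the estimates lie within two kcal/mol. Left out in its turn, this reaction is given 20.0 kcal/mol. Computed for this reaction itself, the barrier is 19.9 kcal/mol. This barrier lies inside the span in which eight of ten of the card's barriers lie. The estimate came out 0.1 kcal/mol too high, a miss smaller than the card's mean error of 2.0 kcal/mol. At the saddle point, for N2-C8 the card's middle eight tenths run from 2.15 Å to 2.30 Å, the card's estimate is 2.23 Å, the calculated length 2.25 Å; for N3-C9 the card's middle eight tenths run from 2.12 Å to 2.25 Å, the card's estimate is 2.16 Å, the calculated length 2.16 Å. As judged by how far its bonds have changed, the saddle point is early.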